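The question is which bonds change in `COC(=O)[C:2](C(C)=O)=[N+:3]=[N-:7].C/[CH:9]=[CH:5]\[N+](=O)[O-]>>COC(=O)[C@@:2]1(C(C)=O)[N:3]=[N:7][C@H:5]([N+](=O)[O-])[C@@H:9]1C`, what the transition state looks like, and how high the barrier is. C2 carries an ester group and an acetyl group, and it is doubly bonded to N3, which is doubly bonded to the terminal N7. In the other molecule C5 bears the nitro group, C9 bears the methyl group, and a double bond joins C9 and C5.

The step drawn here, read from left to right, is a 1,3-dipolar cycloaddition of a diazo compound to an alkene.

Partner A is `COC(=O)[C:2](=[N+:3]=[N-:7])C(C)=O`, which bears C2, N3 and N7, and partner B is `C/[CH:9]=[CH:5]\[N+](=O)[O-]`, which bears C5 and C9. Two bonds form, C2-C9 and N7-C5, and the product has a five-membered ring made of C2, N3, N7, C5 and C9. C9-C5 drops to a single bond, and so does C2-N3.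

The forecaster reasoned that C2 would be the nucleophilic end of the diazo unit and C9 the most electrophilic site of the alkene. It concluded that C2-C9 should be further developed at the transition state. N7-C5 should lag because N7 would be a weak nucleophile and C5 an unattractive electrophile. The forecaster expected N7-C5 to be the longer of the two forming bonds. The forecaster argued that two electron-poor partners would make a weak match, and that the methyl group on C9 would add to the cost of the barrier.

The calculation locates a saddle point with a single imaginary frequency of 426i cm-1, and its forming bonds are C2-C9 at 2.13 Å and N7-C5 at 2.17 Å at the transition state. The forecast of 2.25 Å for C2-C9 came out 0.12 Å too long, which counts as a hit. On the other new bond of the ring, the forecast of 2.55 Å for N7-C5 came out 0.38 Å too long.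

How far has each bond come at this point? Charges are IAO charges and bond orders are Wiberg bond orders in the IAO basis, at B3LYP-D3(BJ)/def2-SVP. C2-C9 has covered 45% of the way to its product bond order at the transition state, and N7-C5 has covered 36% of the way to its product bond order. The blind forecast that C2-C9 would be further along than N7-C5 at the transition state has the numbers leaning in its favour: they put C2-C9 ahead, though not by enough on every measure for a firm call. In the alkene part the optimised structure has a bond order of 1.39 for C9-C5 at the transition state, and the diazo part has a bond order of 1.14 for C2-N3. This is a central transition state, and along the path the bonds change in one stage.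

Which partner gives up charge on the way to this structure? Partner A has given up 0.09 e of charge at the transition state, and partner B has taken up 0.09 e of charge at the transition state.

Now for the height of the climb. Unless something else is named, barriers are counted from the separated molecules and given in electronic energy with zero-point energy, in the gas phase, at PBE0-D3(BJ)/def2-TZVP//B3LYP-D3(BJ)/def2-SVP. The calculation gives a 22.0 kcal/mol barrier in electronic energy with zero-point energy above the separated molecules at PBE0-D3(BJ)/def2-TZVP//B3LYP-D3(BJ)/def2-SVP in the gas phase. As for this height, the blind forecast of 16.5 kcal/mol for the barrier in electronic energy with zero-point energy above the separated molecules at PBE0-D3(BJ)/def2-TZVP//B3LYP-D3(BJ)/def2-SVP in the gas phase came out 5.5 kcal/mol too low.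

What does it cost to bend each partner into shape? The 31.8 kcal/mol of electronic energy to distort partner A, the 13.9 kcal/mol of electronic energy to distort partner B and the electronic interaction energy of -28.2 kcal/mol between them add up to the barrier of 17.5 kcal/mol in electronic energy above the separated molecules at B3LYP-D3(BJ)/def2-SVP in the gas phase.

Where does the step end? The ring closes at a C2-C9 distance of 1.55 Å at the product end of the path and an N7-C5 distance of 1.49 Å. For the whole step the calculation arrives at a reaction energy of -15.4 kcal/mol in electronic energy with zero-point energy between the separate, relaxed molecules of the two sides at PBE0-D3(BJ)/def2-TZVP//B3LYP-D3(BJ)/def2-SVP in the gas phase.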